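How high is the barrier for this step, and what does its transition state look like?

Let us take it slowly, beginning with what the forecaster could see: the structures, the bonds that change, the level and the medium. What it could not see was any number from the calculation, neither an energy nor a length nor a bond order. The step as drawn is `CC[C:2](=[O:7])/[C:4](c1ccncc1)=[C:5](/C)[O:9][SiH3:8]>>CC/[C:2]([O:7][SiH3:8])=[C:4](\c1ccncc1)[C:5](C)=[O:9]`.

The step drawn here, read from left to right, is a 1,5-shift of a silyl group between the two oxygens of a silyl enol ether of a 1,3-dicarbonyl compound.

Read the two sides against each other. On the left the silyl group is bound to O9, and O7 is the carbonyl oxygen on C2. On the right the silyl group is bound to O7, and O9 is the carbonyl oxygen on C5. So O7-Si8 forms and O9-Si8 breaks. O7-C2 drops to a single bond while C5-O9 rises to a double bond. In the backbone, C4-C5 drops to a single bond while C2-C4 rises to a double bond. An ethyl group stands on C2, a methyl group on C5 and a pyridine ring on C4.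

The forecaster pictured silicon swinging across the backbone and holding both oxygens at once. It reasoned that both contacts to silicon would be stretched but strongly bonding, with O7-Si8 marginally the longer. The forecaster judged the ethyl on C2 and the methyl on C5 a minor difference. It thought that the pyridine ring would affect both ends alike. The forecaster concluded that the transition state should sit midway between the two ends. The forecaster expected a facile shift that still has a barrier, since silicon would have to pass through a pentacoordinate arrangement.

Now to the calculation, which locates a saddle point with a single imaginary frequency of 264i cm-1. Of the stretching of the two forming and breaking bonds in the imaginary mode, O7-Si8 makes up 49%.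

Begin with the bond that breaks. At the reactant end silicon is bound to O9, with O9-Si8 measuring 1.73 Å at the reactant end of the path. Next along the path comes O9-Si8 measuring 1.89 Å at the transition state. The forecast of 1.93 Å for O9-Si8 was 0.04 Å too long, which counts as a hit.

On the other oxygen the optimised structure has O7-Si8 measuring 1.89 Å. The forecast of 1.97 Å for O7-Si8 was 0.08 Å too long, which counts as a hit. The path closes with O7-Si8 measuring 1.73 Å at the product end of the path.

How far have the bonds come at the saddle point? The bond orders are of Wiberg's kind, in the IAO basis and the charges are IAO charges, at B3LYP-D3(BJ)/def2-SVP. The silicon contacts carry an O7-Si8 bond order of 0.47 at the transition state and an O9-Si8 bond order of 0.48. The carbon-carbon bonds of the backbone show a C2-C4 bond order of 1.33 and a C4-C5 bond order of 1.32. The two carbon-oxygen bonds show an O7-C2 bond order of 1.39 and a C5-O9 bond order of 1.40. For the oxygen that gives up silicon, the path starts with a charge of -0.52 e on O9 at the reactant end of the path and continues to a charge of -0.46 e on O9 at the transition state. For the oxygen that receives it, the path starts with a charge of -0.44 e on O7 at the reactant end of the path and continues to a charge of -0.47 e on O7 at the transition state. O7-Si8 has covered 58% of the way to its product bond order, and O9-Si8 has covered 39% of the way to its product bond order. On average the two forming and breaking bonds stand at 48% of their change in bond order. The blind forecast that the transition state would be central holds: the transition state is central.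

That leaves the energies. For these, what follows is free energy (harmonic, 1 M) at B3LYP-D3(BJ)/def2-TZVP on geometries from B3LYP-D3(BJ)/def2-SVP in the gas phase wherever nothing else is named, with each barrier counted from the minimum at the reactant end of the path. The two ends of the step are separated by a reaction energy of -1.0 kcal/mol in free energy (harmonic, 1 M) between the minima at the two ends of the path at B3LYP-D3(BJ)/def2-TZVP//B3LYP-D3(BJ)/def2-SVP in the gas phase. The climb itself is a barrier in free energy (harmonic, 1 M) above the minimum at the reactant end of the path at B3LYP-D3(BJ)/def2-TZVP//B3LYP-D3(BJ)/def2-SVP in the gas phase that comes to 3.9 kcal/mol. The blind forecast of 20.0 kcal/mol for the barrier in free energy (harmonic, 1 M) above the minimum at the reactant end of the path at B3LYP-D3(BJ)/def2-TZVP//B3LYP-D3(BJ)/def2-SVP in the gas phase was 16.1 kcal/mol too high.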